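`[CH3:1][OH:6].Fc1cc(F)cc([N:3]=[CH2:9])c1`

Let us put the bonds on the board. H1-C9 forms and H6-N3 forms. H1-C1 breaks and O6-H6 breaks. Between the heavy atoms, C1-O6 rises to a double bond and C9-N3 drops to a single bond. We write the whole exchange out for the 3,5-difluorophenyl member as `[CH3:1][OH:6].Fc1cc(F)cc([N:3]=[CH2:9])c1>>[CH2:1]=[O:6].Fc1cc(F)cc([NH:3][CH3:9])c1`.

Methanol, `[CH3:1][OH:6]`, is the same partner in all four members. It gives up H1 from its carbon C1 and H6 from its oxygen O6, and it leaves as `[CH2:1]=[O:6]`. The other partner has a methylene end, C9, doubly bonded to N3, here `[CH2:9]=[N:3]c1cc(F)cc(F)c1`. C9 receives H1, N3 receives H6, and the product is the secondary amine `[CH3:9][NH:3]c1cc(F)cc(F)c1`. Look at the two journeys on the board. H1 travels between two carbons, C1 and C9. H6 travels from oxygen to nitrogen, from O6 to N3. The two hydrogens leave different kinds of neighbour and arrive at different kinds of neighbour, all in one reaction step.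

From member to member, the one thing we change is the group on N3. Its attachment atom is one bond from N3 and two bonds from C9, so the variation sits right beside the reacting atoms. As drawn, the four members fall into two pairs. In the 3,5-difluorophenyl member and in the 4-chlorophenyl member, `[CH2:9]=[N:3]c1ccc(Cl)cc1`, N3 is bonded straight to a carbon of a benzene ring. The two fluorines stand meta to the ring carbon that bears nitrogen, and the chlorine stands para to it. In the (methoxycarbonyl)methyl member, `[CH2:9]=[N:3]CC(=O)OC`, and in the isopropyl member, `[CH2:9]=[N:3]C(C)C`, N3 is bonded to a saturated carbon. That carbon is a methylene carrying the ester group in the one, and a carbon carrying two methyl groups in the other.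

So what is open? How high is the barrier to this exchange, and how much does it shift as the group on N3 changes? Does our pairing, ring on nitrogen against saturated carbon on nitrogen, show up in the energies? And at the saddle point, do the two hydrogens travel alike?

We need a common footing for the energies. What follows is electronic energy at ωB97M-V/def2-TZVP on geometries from B3LYP-D3(BJ)/def2-SVP in the gas phase wherever nothing else is named, with each barrier counted from the separated molecules. For the exchange itself, in rising order of the barrier in electronic energy above the separated molecules at ωB97M-V/def2-TZVP//B3LYP-D3(BJ)/def2-SVP in the gas phase: the (methoxycarbonyl)methyl member, 27.5 kcal/mol; the 3,5-difluorophenyl member, 28.8 kcal/mol, and the 4-chlorophenyl member, 28.9 kcal/mol, about the same; the isopropyl member, 30.1 kcal/mol. The four barriers span a range of 2.6 kcal/mol between the lowest and the highest value of the barrier in electronic energy above the separated molecules at ωB97M-V/def2-TZVP//B3LYP-D3(BJ)/def2-SVP in the gas phase in the series.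

Which other quantity changes from member to member along with the barrier? We start with the balance between the two sides of the reaction. In rising order of the reaction energy in electronic energy between the separate, relaxed molecules of the two sides at ωB97M-V/def2-TZVP//B3LYP-D3(BJ)/def2-SVP in the gas phase: the 3,5-difluorophenyl member, -7.8 kcal/mol; the (methoxycarbonyl)methyl member, -6.3 kcal/mol, and the 4-chlorophenyl member, -6.3 kcal/mol, about the same; the isopropyl member, -2.0 kcal/mol.

Now we go inside the saddle point and ask where the hydrogens stand. The bond orders are of Wiberg's kind, in the IAO basis and the charges are IAO charges, at B3LYP-D3(BJ)/def2-SVP. Where on the path does the structure sit? The transition state is central in all four members.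

One distance can be followed through the series. Take O6-H6, which breaks in the same step that forms H6-N3. In rising order of the length of O6-H6 at the transition state: the 3,5-difluorophenyl member, 1.31 Å, and the 4-chlorophenyl member, 1.33 Å, and the (methoxycarbonyl)methyl member, 1.34 Å, about the same; the isopropyl member, 1.39 Å.

Let us also write down complete sets of distances. The optimised saddle point holds 1.51 Å for H1-C9 and 1.17 Å for H6-N3 and 1.28 Å for H1-C1 and 1.31 Å for O6-H6 at the transition state of the 3,5-difluorophenyl member. Beside that set we write 1.54 Å for H1-C9 and 1.13 Å for H6-N3 and 1.27 Å for H1-C1 and 1.39 Å for O6-H6 at the transition state of the isopropyl member.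

Which of these bonds has come furthest in each structure? At the transition state of the 3,5-difluorophenyl member, H1-C9 is less advanced than O6-H6, and O6-H6 and H6-N3 are about equally far along at the transition state of the 3,5-difluorophenyl member. For the two bonds that share H1, at the transition state of the 3,5-difluorophenyl member, H1-C1 and H1-C9 are about equally far along. We put the same questions to the isopropyl structure. O6-H6 is further along than H1-C9 at the transition state of the isopropyl member, and H1-C1 and H1-C9 are about equally far along at the transition state of the isopropyl member. Asking it of the remaining pair, we find that O6-H6 is further along than H1-C1 at the transition state of the (methoxycarbonyl)methyl member. In the same way, O6-H6 is further along than H1-C1 at the transition state of the 4-chlorophenyl member.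

Then the charge on N3, the atom that receives H6, member by member. The calculation puts a charge of -0.26 e on N3 at the transition state of the 3,5-difluorophenyl member and a charge of -0.28 e on N3 at the transition state of the (methoxycarbonyl)methyl member. For the two remaining members we write a charge of -0.27 e on N3 at the transition state of the isopropyl member and a charge of -0.26 e on N3 at the transition state of the 4-chlorophenyl member.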